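`CO[C:8](=[O:6])[CH-:1][N+:5]#[C:4]C1CCCC1`

How high is the climb when the ester oxygen O6 bonds to C4 and a ring closes in `CO[C:8](=[O:6])[CH-:1][N+:5]#[C:4]C1CCCC1>>CO[c:8]1[o:6][c:4](C2CCCC2)[n:5][cH:1]1`?

The step drawn here, read from left to right, is a ring closure of a C-acyl nitrile ylide to an oxazole.

Start on the left side of the drawing. C1 bears one hydrogen and the formal negative charge, and it links the ester carbon C8 to N5, which bears the formal positive charge. N5 is triple-bonded to C4, and C4 carries the cyclopentyl group. The carbonyl oxygen O6 is double-bonded to C8, which also holds the methoxy group. One bond forms, C4-O6. The oxazole on the right has a five-membered ring. In the same step C8-O6 drops to a single bond and C1-C8 rises to a double bond, while C4-N5, drawn triple on the left, is drawn double on the right.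

By bond order is meant the Wiberg bond order in the IAO basis, by charge the IAO charge, at B3LYP-D3(BJ)/def2-SVP. How close are O6 and C4 at the saddle point, and how far has each bond moved by then?

The optimised structure there has C4-O6 measuring 2.19 Å at the transition state, against C4-O6 measuring 1.38 Å at the product end of the path. For the new bond, the saddle point shows C4-O6 with a bond order of 0.26 at the transition state. C4-O6 has covered 21% of the way to its product bond order. The neighbouring bonds at that point are C1-C8 with a bond order of 1.22, C4-N5 with a bond order of 2.07 and C8-O6 with a bond order of 1.50. On the position along the path, the transition state is early, and the path runs in one stage.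

Which atom changes its charge on the way up, the carbon or the oxygen? For the carbon, the calculation has 0.06 e on C4 at the reactant end of the path and 0.18 e on C4 at the transition state. For the oxygen, the pair is -0.51 e on O6 at the reactant end of the path and -0.50 e on O6 at the transition state.

Now the height of the climb. What follows is free energy (low modes after Grimme, 1 M) at ωB97M-V/def2-TZVP on geometries from B3LYP-D3(BJ)/def2-SVP in the gas phase, with each barrier counted from the reactant at its lowest located minimum, wherever nothing else is named. In the calculation, the barrier in free energy (low modes after Grimme, 1 M) above the reactant at its lowest located minimum in the gas phase, always with the saddle point and the minima on both sides as optimised at B3LYP-D3(BJ)/def2-SVP, comes to 8.6 kcal/mol at B3LYP-D3(BJ)/def2-SVP, 9.0 kcal/mol at B3LYP-D3(BJ)/def2-TZVP, 8.0 kcal/mol at PBE0-D3(BJ)/def2-TZVP, 8.5 kcal/mol at ωB97X-D/6-311+G(d,p) and 6.6 kcal/mol at ωB97M-V/def2-TZVP.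

Does a surrounding solvent change that picture for a practical chemist choosing a medium? Going from the gas phase to the SMD (solvation model based on density) continuum model of acetonitrile at B3LYP-D3(BJ)/def2-SVP, in electronic energy, raises the barrier, counted from the reactant at its lowest located minimum, by 1.3 kcal/mol. Likewise, going from the gas phase to the SMD (solvation model based on density) continuum model of toluene at B3LYP-D3(BJ)/def2-SVP, in electronic energy, raises the barrier, counted from the reactant at its lowest located minimum, by 1.1 kcal/mol.

Where does the step end? The ring closure finishes with a -25.2 kcal/mol reaction energy in free energy (low modes after Grimme, 1 M) between the reactant and the product, each at its lowest located minimum at ωB97M-V/def2-TZVP//B3LYP-D3(BJ)/def2-SVP in the gas phase.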